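`COC(OC)[C@H:8]1[S:5][CH:4]=[C:9]1C>>COC(OC)/[CH:8]=[C:9](\C)[CH:4]=[S:5]`

`CC(C)O[C@@H:8]1[C:9](C)=[CH:4][S:5]1>>CC(C)O/[CH:8]=[C:9](\C)[CH:4]=[S:5]`

As drawn, from left to right, either reaction is a four-electron ring opening of a 2H-thiete.

In the dimethoxymethyl member and the isopropoxy member alike, the reactant is a four-membered ring of one sulfur atom and three carbon atoms, with one carbon-carbon double bond inside the ring. The ring atoms carry the same labels in both: S5 is bonded to C4 and C8, and the double bond joins C4 to C9. C4 bears a hydrogen, C9 bears a methyl group, and C8 is the saturated ring carbon, with a hydrogen and one other group. One bond breaks in both reactions, S5-C8. In the same step C4-C9 drops to a single bond, S5-C4 rises to a double bond and C9-C8 rises to a double bond. The one group that is changed stands on C8, an atom of the bond that breaks. In the dimethoxymethyl member it is attached to C8 through a carbon atom that bears two methoxy groups and a hydrogen; in the isopropoxy member it is attached to C8 through an oxygen atom that carries an isopropyl group. Each product is an open chain: S5 is doubly bonded to C4, C4 is singly bonded to C9, and C9, with its methyl group, is doubly bonded to C8, which bears a hydrogen and the changed group.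

The kind of energy and the level stay the same throughout: electronic energy, at B3LYP-D3(BJ)/def2-SVP; no structure is optimised anew in the solvent model: the geometries are the gas-phase ones; no lower barrier is named where the two lie within 1.0 kcal/mol; the zero of both barriers is the reactant at its lowest located minimum. The dimethoxymethyl member comes to a barrier of 23.6 kcal/mol in the gas phase, the isopropoxy member to one of 8.8 kcal/mol, a gap of 14.8 kcal/mol with the isopropoxy member as the lower. The dimethoxymethyl member's barrier stands at 23.0 kcal/mol and the isopropoxy member's at 6.4 kcal/mol in a conductor-like polarizable continuum model of acetonitrile: the isopropoxy member has the lower barrier, by 16.6 kcal/mol. The barriers move by -0.6 kcal/mol for the dimethoxymethyl member and by -2.4 kcal/mol for the isopropoxy member between the gas phase and the conductor-like model of acetonitrile; the gap between the two, counted as the isopropoxy member's barrier less the dimethoxymethyl member's, changes from -14.8 kcal/mol to -16.6 kcal/mol, by 1.8 kcal/mol. Over 114 counted pairs, made of 91 reactions of this class, 1.2 kcal/mol is the median size of a barrier's move and 0.4 kcal/mol that of a gap's; eight of ten gaps move by 0.9 kcal/mol or less; among the 72 pairs with a called gap in the gas phase the order is the same in the conductor-like model of acetonitrile for 67, the other way round for none and too close to call for 5; this pair is one of those counted. When a further pair of the class is taken up, the gap in the conductor-like model of acetonitrile is estimated as the gap in the gas phase, plus or minus 0.9 kcal/mol in eight cases of ten; a barrier by itself moves by 1.2 kcal/mol in the median, at least twice as far as a gap (0.4 kcal/mol); none of these numbers says how accurate the continuum model is. With 1.8 kcal/mol, the move of this pair's gap lies beyond the allowance of 0.9 kcal/mol; the isopropoxy member has the lower barrier in the gas phase and in the conductor-like model of acetonitrile alike: the order holds.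

How often such an estimate holds was counted on some computed cases of the class; for further cases it may hold less often.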